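Notes to self on the step `C/[CH:5]=[CH:8]\[NH:1][CH:3]=O>>[H]/[N:1]=[CH:8]/[CH:5](C)[CH:3]=O`.

The forecaster thought of a formyl migration: the carbonyl carbon C3 would leave N1 and attach to C5, at the far end of the enamine double bond, while that double bond would shift onto the nitrogen to give an imine.

Reading the drawing for myself: in the reactant N1 carries the formyl group and is joined to C8, C8 is double-bonded to C5, and C5 bears the methyl group. In the product C5 bears both the methyl group and the formyl group, and N1 is double-bonded to C8 and carries a hydrogen. So C3-C5 forms, N1-C3 breaks, N1-C8 rises to a double bond and C8-C5 drops to a single bond. The reacting atoms form a ring of four atoms at the transition state.

Back to the forecast, starting with the barrier. The forecaster pictured a four-centred arrangement with C3 partly bonded to N1 and C5 at once. It reasoned that a shift of this forbidden type would have no easy concerted pathway. It thought the carbonyl on C3 would help a little by letting the migrating carbon accept electron density, but that the geometry would still force the formyl carbon into a tight ring with poor orbital overlap. The forecaster concluded that the climb should be a hard one.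

For the geometry, the forecaster expected both partial bonds to be long and roughly comparable. It reasoned that the forming C3-C5 bond should be the longer of the two, since partial carbon-carbon bonds at such saddle points should be stretched more. In the forecaster's view the four-centred arrangement was symmetric in character, and it judged the transition state to be central.

Now the calculation, energy to begin with. The convention for everything below: barriers are counted from the minimum at the reactant end of the path; unless something else is named they are given in electronic energy, in the gas phase, at ωB97M-V/def2-TZVP//B3LYP-D3(BJ)/def2-SVP. With the saddle point and the minima on both sides kept as optimised at B3LYP-D3(BJ)/def2-SVP, the barrier in electronic energy above the minimum at the reactant end of the path in the gas phase comes to 67.9 kcal/mol at B3LYP-D3(BJ)/def2-SVP, 70.1 kcal/mol at M06-2X/def2-TZVP and 68.4 kcal/mol at ωB97M-V/def2-TZVP. Set against the last of these figures, the blind forecast of 48.0 kcal/mol for the barrier in electronic energy above the minimum at the reactant end of the path at ωB97M-V/def2-TZVP//B3LYP-D3(BJ)/def2-SVP in the gas phase lies 20.4 kcal/mol under the calculated value. For the balance of the whole step, the calculation has an 11.1 kcal/mol reaction energy in electronic energy between the minima at the two ends of the path at ωB97M-V/def2-TZVP//B3LYP-D3(BJ)/def2-SVP in the gas phase.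

Next, the geometry. The breaking bond starts from N1-C3 at 1.37 Å at the reactant end of the path. The saddle point has N1-C3 at 1.65 Å at the transition state. The forecast of 1.95 Å for N1-C3 is 0.30 Å longer than the calculated value.

Now the forming bond, which ends up as C3-C5 at 1.52 Å at the product end of the path. The optimised saddle point has C3-C5 at 2.08 Å at the transition state. The forecast of 2.05 Å for C3-C5 is 0.03 Å shorter than the calculated value and counts as a hit.

What about the bonding at that point? For the terms used from here on, the bond orders are of Wiberg's kind, in the IAO basis and the charges are IAO charges, at B3LYP-D3(BJ)/def2-SVP. The bonds that form and break carry a bond order of 0.45 for C3-C5 at the transition state and a bond order of 0.69 for N1-C3. The two bonds that share the shifting double bond carry a bond order of 1.62 for N1-C8 and a bond order of 1.21 for C8-C5.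

Next the charges, each atom taken at both points. C5 has a charge of -0.16 e on C5 at the reactant end of the path and a charge of -0.29 e on C5 at the transition state. The pair for C3 is a charge of 0.31 e on C3 at the reactant end of the path and a charge of 0.28 e on C3 at the transition state. The pair for N1 is a charge of -0.31 e on N1 at the reactant end of the path and a charge of -0.29 e on N1 at the transition state.

Now the path as a whole. The path runs in one stage, and along the path C3-C5 and N1-C3 change together.

How far have the bonds come? C3-C5 has covered 45% of the way to its product bond order at the transition state, and N1-C3 has covered 43% of the way to its product bond order. On average the two forming and breaking bonds stand at 44% of their change in bond order. At the transition state, C3-C5 and N1-C3 are about equally far along. As for the place of the saddle point on the path, the blind forecast that the transition state would be central holds: the transition state is central.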